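`FC(F)(F)c1ccc([N:1]=[N+:3]=[N-:9])cc1.CC[C:4]#[C:2]C>>CC[c:4]1[n:9][n:3][n:1](-c2ccc(C(F)(F)F)cc2)[c:2]1C`

`FC(F)(F)c1ccc([N:1]=[N+:3]=[N-:9])cc1.C[C:2]#[C:4]CO>>C[c:2]1[n:1](-c2ccc(C(F)(F)F)cc2)[n:3][n:9][c:4]1CO`

As drawn, from left to right, either reaction is a 1,3-dipolar cycloaddition of an azide to an alkyne.

The single change between the two structures is the group on C4: ethyl in the ethyl member, hydroxymethyl in the hydroxymethyl member. In both groups a methylene carbon is bonded to C4; it bears a methyl group in the ethyl member and a hydroxyl group in the hydroxymethyl member. C4 is one end of the alkyne triple bond and gains a bond in the reaction. The changed group sits directly on this reacting atom.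

The azide partner is common to both members: a benzene ring with a trifluoromethyl group para to the azide. The azide chain runs N1, N3, N9, with N1 attached to the benzene ring, N3 formally positive and N9 formally negative. The other partner is an internal alkyne whose C2 bears a methyl group in both members.

Two bonds form: N1-C2 and N9-C4. No bond breaks as drawn; N1-N3, N3-N9 and C2-C4 remain in the product as bonds of the new ring. Each product is a triazole, a five-membered ring of N1, N3, N9, C4 and C2, with the substituted benzene ring on N1, the methyl group on C2 and the changed group on C4.

A barrier means, for both members, the height above the separated molecules; every barrier below is an electronic energy at B3LYP-D3(BJ)/def2-SVP; no structure is optimised anew in the solvent model: the geometries are the gas-phase ones; no lower barrier is named where the two lie within 1.0 kcal/mol.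

The ethyl member's barrier stands at 14.3 kcal/mol and the hydroxymethyl member's at 12.3 kcal/mol in the gas phase; the gap is 2.0 kcal/mol, and the lower barrier is the hydroxymethyl member's.

In a conductor-like polarizable continuum model of acetonitrile, the ethyl member has a barrier of 16.2 kcal/mol and the hydroxymethyl member one of 15.0 kcal/mol; between the two lies a gap of 1.2 kcal/mol, the hydroxymethyl member being the lower.

Between the gas phase and the conductor-like model of acetonitrile the two barriers move by +1.9 kcal/mol (the ethyl member) and +2.7 kcal/mol (the hydroxymethyl member); with its sign, as the hydroxymethyl member's barrier less the ethyl member's, the gap reads -2.0 kcal/mol and then -1.2 kcal/mol: a move of 0.8 kcal/mol.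

Among 420 counted pairs that 327 reactions of the class form, a gap moves by 0.3 kcal/mol in the median where a barrier moves by 2.0 kcal/mol (sizes alone), and by 0.8 kcal/mol or less in eight pairs of ten; among the 226 pairs with a called gap in the gas phase the order is the same in the conductor-like model of acetonitrile for 185, the other way round for none and too close to call for 41; this pair is one of those counted.

For a further pair of this class, the gap in the gas phase carries over to the conductor-like model of acetonitrile as it is, within 0.8 kcal/mol in eight cases of ten; against a gap's 0.3 kcal/mol, a barrier's own median move is 2.0 kcal/mol: twice as much or more; how true the continuum model is lies outside these numbers.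

For this pair the gap's move is 0.8 kcal/mol: within the 0.8 kcal/mol that covers eight cases of ten; the hydroxymethyl member has the lower barrier in the gas phase and in the conductor-like model of acetonitrile alike: the order holds.

How often such an estimate holds was counted on some computed cases of the class; for further cases it may hold less often.

Outside that comparison, on the same geometries, the more reliable ωB97M-V/def2-TZVP gives gas-phase barriers of 20.3 kcal/mol for the ethyl member and 19.3 kcal/mol for the hydroxymethyl member. By those values the two barriers are too close to rank. In acetonitrile, by the same solvent shifts as above, they become 22.2 kcal/mol for the ethyl member and 22.0 kcal/mol for the hydroxymethyl member, so there the two barriers are too close to rank.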